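Start with the bonds in `CC[CH2:3][B:1]1OCCO1.C[C:5](=[O:7])[OH:8]>>CC[CH3:3].C[C:5]([O:7][B:1]1OCCO1)=[O:8]`: B1-O7 and C3-H8 have to form, B1-C3 and H8-O8 have to break. The step drawn here, read from left to right, is a protonolysis of a carbon-boron bond by a carboxylic acid through a six-membered ring.

Now read the left-hand side with me. B1 stands in a five-membered ring, joined to two ring oxygens, and its third bond goes to C3, the end carbon of the propyl chain. The acid holds H8 on O8, and O8 and O7 are both joined to C5, with O7 drawn as the carbonyl oxygen. Now read the right-hand side. C3 has taken H8 and is the end carbon of propane, `CC[CH3:3]`. B1 has kept its ring and carries O7 in place of C3, and the acetate unit in `C[C:5](=[O:8])[O:7][B:1]1OCCO1` has its carbonyl on O8. You see what that asks of C5: C5-O7 drops to a single bond and O8-C5 rises to a double bond. Now trace the atoms with your finger: B1 to C3, C3 to H8, H8 to O8, O8 to C5, C5 to O7, and O7 back to B1. That is the ring the class name speaks of.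

A word on conventions ahead of the numbers: energies are given in electronic energy at B3LYP-D3(BJ)/def2-SVP in the gas phase, unless something else is named, and a barrier is counted from the complex of the two partners. Also, by bond order is meant the Wiberg bond order in the IAO basis.

Put your eye on B1-O7 and on C3-H8 as we go along the path: at 24% of the stretch of the path in which the bonds change the electronic energy at B3LYP-D3(BJ)/def2-SVP in the gas phase is 18.4 kcal/mol above the complex of the two partners, with B1-O7 at 1.79 Å (bond order 0.44), C3-H8 at 2.13 Å (0.03), B1-C3 at 1.61 Å (0.91), H8-O8 at 0.98 Å (0.78).

Where does the transition state lie? The transition state comes at 58% of the stretch of the path in which the bonds change.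

How high is the climb? The climb comes out as a 34.8 kcal/mol barrier in electronic energy above the complex of the two partners at B3LYP-D3(BJ)/def2-SVP in the gas phase. Beside it stands a 34.8 kcal/mol barrier in electronic energy above the complex of the two partners at ωB97M-V/def2-TZVP//B3LYP-D3(BJ)/def2-SVP in the gas phase.

Look at H8 and at B1 at that saddle point: at 58% of the stretch of the path in which the bonds change the electronic energy at B3LYP-D3(BJ)/def2-SVP in the gas phase is 34.8 kcal/mol above the complex of the two partners, with B1-O7 at 1.54 Å (bond order 0.70), C3-H8 at 1.37 Å (0.36), B1-C3 at 1.83 Å (0.58), H8-O8 at 1.29 Å (0.37). At 58% of that stretch the path is not yet at its end: the energy there lies 48.2 kcal/mol above the minimum at the product end of the path. The calculation gives a -13.4 kcal/mol reaction energy in electronic energy between the minima at the two ends of the path at B3LYP-D3(BJ)/def2-SVP in the gas phase.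

How far have the forming and breaking bonds come at the transition state, by bond order? The four forming and breaking bonds have made 49% of their change in bond order at the transition state, on average: by that measure (under 40% early, over 60% late) it is central; where it lies on the way, in per cent of the stretch, is another measure.

Which of the two forming bonds is further along there? At the transition state, B1-O7 is further along than C3-H8.

And what of H8, do H8-O8 and C3-H8 change together or one after the other? Along the path H8-O8 and C3-H8 change together.

Along the path the bonds change in one stage.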